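`c1ccc([N+:8](=[CH2:6])[O-:3])cc1.FC(F)(F)[C:4]#[CH:1]`

Notes to self on this series. When only the group on N8 changes, how far does the barrier move, and which other computed quantity changes along with it?

The reaction is the same in all five members: a nitrone meets the alkyne `C#CC(F)(F)F`, and a new five-membered ring comes out. Written out for the phenyl member, it is `c1ccc([N+:8](=[CH2:6])[O-:3])cc1.FC(F)(F)[C:4]#[CH:1]>>FC(F)(F)[C:4]1=[CH:1][O:3][N:8](c2ccccc2)[CH2:6]1`. Two bonds form, C6-C4 and O3-C1. C6-N8 drops to a single bond, and C4-C1 goes from triple to double as drawn. Nothing breaks outright. The reacting atoms O3, N8, C6, C4 and C1 form a ring of five atoms at the transition state, in every member. Reading the product: C4 carries the trifluoromethyl group, C1 carries its hydrogen and is bonded to O3, and C6 is a ring methylene between N8 and C4. The formal charges on N8 and O3 of the nitrone are gone in the product.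

What differs is the group on N8 and nothing else. N8 is one of the five reacting atoms, while the group stands outside that ring, attached directly to it, and its bond to N8 is untouched as drawn. C6 and O3 are each one bond from N8. C4 and C1, the alkyne atoms, are each two bonds from N8 in the product.

The members fall into two groups as drawn. In the ring-bonded group, N8 is bonded directly to a ring carbon: the phenyl member `[CH2:6]=[N+:8]([O-:3])c1ccccc1` has a six-membered ring there, and the cyclopropyl member `[CH2:6]=[N+:8]([O-:3])C1CC1` a three-membered ring. In the chain group, N8 is bonded to a methylene and the chain goes on from there. The (methoxycarbonyl)methyl member `C=[N+]([O-])CC(=O)OC` has the ester group on that methylene, the allyl member `C=CC[N+](=C)[O-]` a carbon-carbon double bond, and the ethyl member `C=[N+]([O-])CC` a methyl group.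

Open questions, then. How high is the barrier in each group? Does the reaction energy change from member to member? How far apart are C6 and C4 at the transition state? How evenly do the two new bonds grow? What happens to the charge on O3?

Barriers first, and a convention for them: energies are given in electronic energy at ωB97M-V/def2-TZVP//B3LYP-D3(BJ)/def2-SVP in the gas phase, unless something else is named, and a barrier is counted from the separated molecules. In the ring-bonded group, the barrier in electronic energy above the separated molecules at ωB97M-V/def2-TZVP//B3LYP-D3(BJ)/def2-SVP in the gas phase for the cyclopropyl member, 7.4 kcal/mol, is higher than that for the phenyl member, 5.1 kcal/mol. Turning to the chain group, the (methoxycarbonyl)methyl member has a 6.1 kcal/mol barrier in electronic energy above the separated molecules at ωB97M-V/def2-TZVP//B3LYP-D3(BJ)/def2-SVP in the gas phase for the (methoxycarbonyl)methyl member. Its two chain neighbours come next: the barrier in electronic energy above the separated molecules at ωB97M-V/def2-TZVP//B3LYP-D3(BJ)/def2-SVP in the gas phase for the allyl member, 6.4 kcal/mol, and that for the ethyl member, 6.6 kcal/mol, are about the same. Over all five, the calculation finds a range of 2.3 kcal/mol between the lowest and the highest value of the barrier in electronic energy above the separated molecules at ωB97M-V/def2-TZVP//B3LYP-D3(BJ)/def2-SVP in the gas phase in the series.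

Now the reaction energies, member by member. Closing the ring with phenyl on N8 comes out as a reaction energy for the phenyl member of -60.8 kcal/mol in electronic energy between the separate, relaxed molecules of the two sides at ωB97M-V/def2-TZVP//B3LYP-D3(BJ)/def2-SVP in the gas phase. With cyclopropyl on N8, the calculation has a reaction energy for the cyclopropyl member of -59.2 kcal/mol in electronic energy between the separate, relaxed molecules of the two sides at ωB97M-V/def2-TZVP//B3LYP-D3(BJ)/def2-SVP in the gas phase. The chain with the ester group gives a reaction energy for the (methoxycarbonyl)methyl member of -60.6 kcal/mol in electronic energy between the separate, relaxed molecules of the two sides at ωB97M-V/def2-TZVP//B3LYP-D3(BJ)/def2-SVP in the gas phase. For the allyl chain, the computed figure is a reaction energy for the allyl member of -59.8 kcal/mol in electronic energy between the separate, relaxed molecules of the two sides at ωB97M-V/def2-TZVP//B3LYP-D3(BJ)/def2-SVP in the gas phase. The ethyl chain has a reaction energy for the ethyl member of -57.9 kcal/mol in electronic energy between the separate, relaxed molecules of the two sides at ωB97M-V/def2-TZVP//B3LYP-D3(BJ)/def2-SVP in the gas phase.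

And the distance between C6 and C4 at the transition state? In rising order of the length of C6-C4 at the transition state: the cyclopropyl member, 2.18 Å; the ethyl member, 2.22 Å, and the phenyl member, 2.22 Å, and the allyl member, 2.24 Å, about the same; the (methoxycarbonyl)methyl member, 2.29 Å.

One convention for what comes next: by bond order is meant the Wiberg bond order in the IAO basis, by charge the IAO charge, at B3LYP-D3(BJ)/def2-SVP. Where on the path does the saddle point sit? The transition state is early in all five members. In numbers, on average the two forming bonds stand at 28% of their change in bond order at the transition state of the phenyl member, and on average the two forming bonds stand at 30% of their change in bond order at the transition state of the cyclopropyl member. In the chain group, on average the two forming bonds stand at 28% of their change in bond order at the transition state of the (methoxycarbonyl)methyl member, and on average the two forming bonds stand at 29% of their change in bond order at the transition state of the allyl member. The ethyl case remains: on average the two forming bonds stand at 29% of their change in bond order at the transition state of the ethyl member.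

Which of the two new bonds has come further, C6-C4 or O3-C1? At the transition state of the phenyl member, C6-C4 and O3-C1 are about equally far along, and at the transition state of the (methoxycarbonyl)methyl member, O3-C1 and C6-C4 are about equally far along. How evenly do the bonds change in each member? The ring-bonded group has a synchronicity of 0.94 at the transition state of the phenyl member and a synchronicity of 0.94 at the transition state of the cyclopropyl member. The chain group has a synchronicity of 0.99 at the transition state of the (methoxycarbonyl)methyl member, a synchronicity of 0.99 at the transition state of the allyl member and a synchronicity of 0.98 at the transition state of the ethyl member.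

Then the charge on O3, formally negative in the drawn nitrone. The ring-bonded group has a charge of -0.42 e on O3 at the transition state of the phenyl member and a charge of -0.42 e on O3 at the transition state of the cyclopropyl member. The chain group has a charge of -0.41 e on O3 at the transition state of the (methoxycarbonyl)methyl member, a charge of -0.41 e on O3 at the transition state of the allyl member and a charge of -0.41 e on O3 at the transition state of the ethyl member.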